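`Cl[C:8]#[N+:1][O-:2].CC/[CH:6]=[CH:9]/[N+](=O)[O-]`

Each of these additions starts from the same small dipole, `[O-:2][N+:1]#[C:8]Cl`. Its carbon C8 bears a chlorine atom and is bound to N1, and N1 carries the oxygen O2. The partner is a nitroalkene with a trans double bond between C6 and C9. C9 bears the nitro group in every member. C6 bears the group that varies, which places that group directly on a reacting atom. The ethyl case shows the whole change: `Cl[C:8]#[N+:1][O-:2].CC/[CH:6]=[CH:9]/[N+](=O)[O-]>>CC[C@@H:6]1[C:8](Cl)=[N:1][O:2][C@H:9]1[N+](=O)[O-]`.

Which bonds are at stake? Two bonds form in every member: C8-C6 and O2-C9. As drawn, C8-N1 drops from a triple to a double bond, and C6-C9 drops to a single bond. At the transition state the reacting atoms form a ring of five atoms, and the product keeps C6, C8, N1, O2 and C9 in one ring.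

What differs between the members? The difference lies in the atom that joins the group to C6. The cyclopropyl group joins through a carbon that bears two further carbons. Those carbons close a ring of three. The methoxy group is the one case that joins through oxygen, with a methyl group behind that oxygen. The tert-butyl, ethyl and isopropyl groups are open chains joined through carbon. Their joining carbon bears three, one and two further carbons, in that order. As drawn, the joining atom stands two bonds from C9 in the alkene and two bonds from C8 in the product. The members thus fall into three kinds: one ring group, one group joined through oxygen and three open chains.

What would these differences do to the barrier? The forecaster reasoned that a group donating electron density into C6 would lower the barrier. It reasoned that a group standing in the path of C8 would raise the barrier. The forecaster expected the lowest barrier from the methoxy group, as a small lone-pair donor directly on C6. The cyclopropyl group should come next, donating through its bent ring bonds. Ethyl would sit in the middle with its weak inductive donation. Isopropyl should stand above ethyl for its added branch. The tert-butyl group would block the approach of C8 most severely and should give the highest barrier.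

How high are the barriers in the calculation? Throughout what comes next, barriers are counted from the separated molecules; unless something else is named they are given in electronic energy, in the gas phase, at ωB97M-V/def2-TZVP//B3LYP-D3(BJ)/def2-SVP. The blind forecast that the barriers would rise in the order the methoxy member, the cyclopropyl member, the ethyl member, the isopropyl member and the tert-butyl member does not hold: in rising order of the barrier in electronic energy above the separated molecules at ωB97M-V/def2-TZVP//B3LYP-D3(BJ)/def2-SVP in the gas phase: the isopropyl member, 8.5 kcal/mol, and the ethyl member, 9.1 kcal/mol, about the same; the tert-butyl member, 10.2 kcal/mol, and the cyclopropyl member, 10.3 kcal/mol, about the same; the methoxy member, 13.7 kcal/mol. Across the five, the calculation has a range of 5.2 kcal/mol between the lowest and the highest value of the barrier in electronic energy above the separated molecules at ωB97M-V/def2-TZVP//B3LYP-D3(BJ)/def2-SVP in the gas phase in the series. Beside that stands a range of 5.6 kcal/mol between the lowest and the highest value of the barrier in electronic energy above the separated molecules at B3LYP-D3(BJ)/def2-SVP in the gas phase in the series.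

Which other quantity changes from member to member along with the barrier? The reaction energy is the one to try now. The calculation finds a reaction energy of -58.3 kcal/mol in electronic energy between the separate, relaxed molecules of the two sides at ωB97M-V/def2-TZVP//B3LYP-D3(BJ)/def2-SVP in the gas phase for the cyclopropyl member. Oxygen on C6 comes with a reaction energy of -51.4 kcal/mol in electronic energy between the separate, relaxed molecules of the two sides at ωB97M-V/def2-TZVP//B3LYP-D3(BJ)/def2-SVP in the gas phase for the methoxy member. Next stands a reaction energy of -59.0 kcal/mol in electronic energy between the separate, relaxed molecules of the two sides at ωB97M-V/def2-TZVP//B3LYP-D3(BJ)/def2-SVP in the gas phase for the tert-butyl member. Then there is a reaction energy of -59.8 kcal/mol in electronic energy between the separate, relaxed molecules of the two sides at ωB97M-V/def2-TZVP//B3LYP-D3(BJ)/def2-SVP in the gas phase for the ethyl member. Beside these stands a reaction energy of -60.7 kcal/mol in electronic energy between the separate, relaxed molecules of the two sides at ωB97M-V/def2-TZVP//B3LYP-D3(BJ)/def2-SVP in the gas phase for the isopropyl member. Does the reaction energy go along with the barrier here?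

Among the five members, in every pair that differs in both, the lower barrier in electronic energy above the separated molecules at ωB97M-V/def2-TZVP//B3LYP-D3(BJ)/def2-SVP in the gas phase goes with the lower reaction energy between the separate, relaxed molecules of the two sides; in one further pair the barrier differs though the reaction energy does not.

Now the distance O2-C9 at the transition state. The optimised structures have O2-C9 measuring 2.35 Å at the transition state of the cyclopropyl member, O2-C9 measuring 2.31 Å at the transition state of the methoxy member and O2-C9 measuring 2.34 Å at the transition state of the tert-butyl member. The other two have O2-C9 measuring 2.40 Å at the transition state of the ethyl member and O2-C9 measuring 2.40 Å at the transition state of the isopropyl member. Does that distance go along with the barrier?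

Among the five members, in every pair that differs in both, the lower barrier in electronic energy above the separated molecules at ωB97M-V/def2-TZVP//B3LYP-D3(BJ)/def2-SVP in the gas phase goes with the longer O2-C9 distance at the transition state; in one further pair the barrier differs though that distance does not.

Bond orders are Wiberg bond orders in the IAO basis, at B3LYP-D3(BJ)/def2-SVP. How far have the two new bonds come at the saddle point? The transition state is early in all five members. In rising order of the share of its change in bond order that C8-C6 has made at the transition state: the ethyl member, 28%, and the isopropyl member, 28%, and the cyclopropyl member, 29%, and the tert-butyl member, 29%, about the same; the methoxy member, 35%. At the other new bond, O2-C9 has covered 21% of the way to its product bond order at the transition state of the methoxy member, and O2-C9 has covered 17% of the way to its product bond order at the transition state of the isopropyl member.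

How evenly do the two new bonds change? The saddle points carry a synchronicity of 0.78 at the transition state of the cyclopropyl member, a synchronicity of 0.74 at the transition state of the methoxy member and a synchronicity of 0.79 at the transition state of the tert-butyl member. The other two carry a synchronicity of 0.76 at the transition state of the ethyl member and a synchronicity of 0.76 at the transition state of the isopropyl member.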